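The bond to be made in `C[C:7](/[CH:1]=[N:4]/c1cccc(C(F)(F)F)c1)=[N+:9]=[N-:8]>>C[c:7]1[cH:1][n:4](-c2cccc(C(F)(F)F)c2)[n:8][n:9]1` is N4-N8, and the bonds to be rewritten are C1-C7, N4-C1 and C7-N9. As drawn, from left to right, this step is a ring closure of an alpha-diazoimine to a 1,2,3-triazole. The reactant `C[C:7](/[CH:1]=[N:4]/c1cccc(C(F)(F)F)c1)=[N+:9]=[N-:8]` is an open chain. C7 carries a methyl group, is joined to C1 by a single bond and is doubly bonded to N9 of the diazo unit, which runs from C7 through N9 to N8. Within that unit, N9 bears the formal positive charge and the terminal N8 bears the formal negative charge. C1 carries one hydrogen and is doubly bonded to N4 of the imine unit. N4 carries an aryl ring, a benzene ring with a trifluoromethyl group meta to the nitrogen. Three atoms, C1, C7 and N9, stand between N4 and N8 in the chain. In the product `C[c:7]1[cH:1][n:4](-c2cccc(C(F)(F)F)c2)[n:8][n:9]1`, the new N4-N8 bond closes a five-membered ring of C7, C1, N4, N8 and N9. C1-C7 rises to a double bond, and N4-C1 and C7-N9 drop to single bonds. C1, with its hydrogen, stands between the methyl-bearing C7 and the aryl-bearing N4. N4 now bears C1, N8 and the aryl ring, and N8, formerly terminal, stands between N4 and N9 as a neutral ring atom. In this class one molecule passes through the saddle point; its barriers here are measured from the minimum at the reactant end of the path, at B3LYP-D3(BJ)/def2-SVP, gas phase, on that level's own geometries and harmonic frequencies. At absolute zero the vibrations still hold energy, the zero-point energy; its change up to the saddle point corrects the electronic barrier. This step's barrier is 6.9 kcal/mol in electronic energy and 6.6 kcal/mol with zero-point energy: a correction of -0.3 kcal/mol. Four in five of 38 counted steps of the class show a correction from -0.3 kcal/mol to -0.1 kcal/mol, median -0.2 kcal/mol; this step's correction lies at the lower end of that range. The rule to carry over: electronic barrier less 0.2 kcal/mol gives the barrier with zero-point energy, within 0.1 kcal/mol for at least four in five counted steps. For this step the median correction gives 6.7 kcal/mol, the computed barrier 6.6 kcal/mol: a gap of 0.1 kcal/mol, inside the margin.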